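The step as drawn is `CO/[CH:1]=[CH:5]/[CH:4]=[CH2:9].c1cncc(C[CH:2]=[O:3])c1>>CO[C@H:1]1[CH:5]=[CH:4][CH2:9][C@H:2](Cc2cccnc2)[O:3]1`. On the chain, C1 carries a methoxy group and is bonded to C5, while C9 at the far end is a methylene end. On the other molecule, C2 carries O3, one hydrogen and a methylene group that leads to a pyridine ring.

Which bonds must change? C9-C2 and C1-O3 form, and a six-membered ring closes. C1-C5, C9-C4 and C2-O3 each drop to a single bond, and C4-C5 rises to a double bond.

The step drawn here, read from left to right, is a hetero-Diels-Alder reaction of a diene with a heterodienophile.

The saddle point here is the exo one, with the reacting atoms in a ring of six atoms. How high is its barrier, and which of its several numbers is meant by "the barrier"? Unless something else is named, barriers are counted from the separated molecules and given in electronic energy, in the gas phase, at ωB97M-V/def2-TZVP//B3LYP-D3(BJ)/def2-SVP. On that footing, the step has a barrier of 17.5 kcal/mol above the separated molecules, in electronic energy at ωB97M-V/def2-TZVP//B3LYP-D3(BJ)/def2-SVP in the gas phase.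

What happens once zero-point energy enters? The step then has a barrier of 19.8 kcal/mol above the separated molecules, in electronic energy with zero-point energy at ωB97M-V/def2-TZVP//B3LYP-D3(BJ)/def2-SVP in the gas phase.

Enthalpy is the next kind of energy. The enthalpy of activation is the heat taken up at constant pressure on going from the reactants to the transition state. Here the calculation arrives at a barrier of 18.8 kcal/mol above the separated molecules, in enthalpy at ωB97M-V/def2-TZVP//B3LYP-D3(BJ)/def2-SVP in the gas phase.

What does free energy make of the same saddle point? The harmonic treatment gives a barrier of 33.5 kcal/mol above the separated molecules, in free energy (harmonic, 1 atm) at ωB97M-V/def2-TZVP//B3LYP-D3(BJ)/def2-SVP in the gas phase. Set against the bare electronic energy, the barrier, counted from the separated molecules, rises by 16.0 kcal/mol when free energy (harmonic, 1 atm) takes the place of electronic energy at B3LYP-D3(BJ)/def2-SVP in the gas phase.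

Does the handling of the low modes move that figure? With those modes treated separately, the step has a barrier of 34.4 kcal/mol above the separated molecules, in free energy (low modes after Grimme, 1 atm) at ωB97M-V/def2-TZVP//B3LYP-D3(BJ)/def2-SVP in the gas phase.

And the standard state? Changing it leaves a barrier of 31.6 kcal/mol above the separated molecules, in free energy (harmonic, 1 M) at ωB97M-V/def2-TZVP//B3LYP-D3(BJ)/def2-SVP in the gas phase for the harmonic treatment. The treated low modes come with a barrier of 32.5 kcal/mol above the separated molecules, in free energy (low modes after Grimme, 1 M) at ωB97M-V/def2-TZVP//B3LYP-D3(BJ)/def2-SVP in the gas phase.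

Now the kind of energy stays electronic and the geometries stay fixed, while the level changes. What do the levels give? In the calculation, the barrier in electronic energy above the separated molecules in the gas phase, always with the saddle point and the minima on both sides as optimised at B3LYP-D3(BJ)/def2-SVP, comes to 12.2 kcal/mol at B3LYP-D3(BJ)/def2-SVP, 11.4 kcal/mol at B3LYP-D3(BJ)/6-31G(d), 18.7 kcal/mol at ωB97X-D/def2-TZVP and 17.5 kcal/mol at ωB97M-V/def2-TZVP.

Two of these can be set against the level that produced the geometries. With B3LYP-D3(BJ)/def2-SVP as the reference, B3LYP-D3(BJ)/6-31G(d)//B3LYP-D3(BJ)/def2-SVP moves the barrier, counted from the separated molecules, by no more than 0.8 kcal/mol, in electronic energy in the gas phase: the two values count as about the same. With B3LYP-D3(BJ)/def2-SVP as the reference, ωB97X-D/def2-TZVP//B3LYP-D3(BJ)/def2-SVP gives a barrier, counted from the separated molecules, that is 6.5 kcal/mol higher, in electronic energy in the gas phase.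

What remains is the medium, with two continuum models for each of two solvents. For the first solvent, going from the gas phase to a conductor-like polarizable continuum model of toluene at B3LYP-D3(BJ)/def2-SVP, in electronic energy, raises the barrier, counted from the separated molecules, by 1.4 kcal/mol. Its second model behaves like this: going from the gas phase to the SMD (solvation model based on density) continuum model of toluene at B3LYP-D3(BJ)/def2-SVP, in electronic energy, raises the barrier, counted from the separated molecules, by 1.5 kcal/mol. For the other solvent, going from the gas phase to a conductor-like polarizable continuum model of acetonitrile at B3LYP-D3(BJ)/def2-SVP, in electronic energy, raises the barrier, counted from the separated molecules, by 2.6 kcal/mol. With its second model, going from the gas phase to the SMD (solvation model based on density) continuum model of acetonitrile at B3LYP-D3(BJ)/def2-SVP, in electronic energy, raises the barrier, counted from the separated molecules, by 2.7 kcal/mol.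

Where does the step lead?

The calculation shows a reaction energy of -20.5 kcal/mol between the minima at the two ends of the path, in electronic energy at B3LYP-D3(BJ)/def2-SVP in the gas phase.

It also shows a reaction energy of -24.8 kcal/mol between the minima at the two ends of the path, in electronic energy at ωB97M-V/def2-TZVP//B3LYP-D3(BJ)/def2-SVP in the gas phase.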